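Two bonds have to be made in `CC/[C:4](C)=[S+:7]/[O-:6].COC(=O)[CH:3]=[CH2:2]>>CC[C@@:4]1(C)[S:7][O:6][C@@H:3](C(=O)OC)[CH2:2]1`: C4-C2 and O6-C3. Two double bonds are given up in the same step: C4-S7 drops to a single bond, and C2-C3 drops to a single bond. On the left, C4 bears a methyl and an ethyl group and is joined to S7, which carries the formal positive charge, while O6 carries the negative one. In the second molecule, the ester group stands on C3, and C2 is the methylene end. On the right, the formal charges are gone, and C4, S7, O6, C3 and C2 make up a ring of five atoms.

As drawn, from left to right, this step is a 1,3-dipolar cycloaddition of a sulfine (a thiocarbonyl oxide) to an alkene.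

At the saddle point the reacting atoms form a ring of five atoms, and its shape is endo, with the ester carbonyl group s-cis to the reacting C2-C3 double bond. This saddle point and the minima on both sides were optimised at B3LYP-D3(BJ)/def2-SVP, and every other level here is a single point on those geometries. How high is the barrier at the level of the optimisation, and what reaction energy belongs to it? What does each of the other levels give for the same two quantities?

Here, barriers are counted from the separated molecules; unless something else is named they are given in electronic energy, in the gas phase, at B3LYP-D3(BJ)/def2-SVP. The calculation arrives at a 7.4 kcal/mol barrier in electronic energy above the separated molecules at B3LYP-D3(BJ)/def2-SVP in the gas phase. The step as a whole comes with a reaction energy in electronic energy between the separate, relaxed molecules of the two sides at B3LYP-D3(BJ)/def2-SVP in the gas phase that comes to -36.6 kcal/mol.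

Three single points remain, taken one functional after another and then one basis set after another. The opening single point keeps the basis set of the optimisation and yields a 17.7 kcal/mol barrier in electronic energy above the separated molecules at B3LYP/def2-SVP//B3LYP-D3(BJ)/def2-SVP in the gas phase. Beside it stands a reaction energy in electronic energy between the separate, relaxed molecules of the two sides at B3LYP/def2-SVP//B3LYP-D3(BJ)/def2-SVP in the gas phase that comes to -27.0 kcal/mol. In electronic energy in the gas phase, the change from B3LYP-D3(BJ)/def2-SVP to B3LYP/def2-SVP//B3LYP-D3(BJ)/def2-SVP raises the barrier, counted from the separated molecules, by 10.3 kcal/mol.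

What happens with a change of both functional and basis set? The answer is a 16.8 kcal/mol barrier in electronic energy above the separated molecules at ωB97X-D/6-311+G(d,p)//B3LYP-D3(BJ)/def2-SVP in the gas phase. The step as a whole then comes with a reaction energy in electronic energy between the separate, relaxed molecules of the two sides at ωB97X-D/6-311+G(d,p)//B3LYP-D3(BJ)/def2-SVP in the gas phase that comes to -34.6 kcal/mol. In electronic energy in the gas phase, the change from B3LYP-D3(BJ)/def2-SVP to ωB97X-D/6-311+G(d,p)//B3LYP-D3(BJ)/def2-SVP raises the barrier, counted from the separated molecules, by 9.4 kcal/mol.

The remaining single point changes the basis set alone and yields a 22.2 kcal/mol barrier in electronic energy above the separated molecules at ωB97X-D/def2-TZVP//B3LYP-D3(BJ)/def2-SVP in the gas phase. Beside it stands a reaction energy in electronic energy between the separate, relaxed molecules of the two sides at ωB97X-D/def2-TZVP//B3LYP-D3(BJ)/def2-SVP in the gas phase that comes to -24.6 kcal/mol. In electronic energy in the gas phase, the change from B3LYP-D3(BJ)/def2-SVP to ωB97X-D/def2-TZVP//B3LYP-D3(BJ)/def2-SVP raises the barrier, counted from the separated molecules, by 14.8 kcal/mol.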